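I start at the reactant end of the path, with the ring closed. The step as drawn is `C[C@@:4]1(Br)[CH:2]=[CH:3][C:5]1=O>>C/[C:4](Br)=[CH:2]/[CH:3]=[C:5]=O`. The step drawn here, read from left to right, is an electrocyclic ring opening of a cyclobutenone to a vinylketene.

I read the left side atom by atom. The reactant is a ring of four carbons. C4 carries the methyl group and the bromine, and it is bonded to C2 and to C5. C2 and C3 share the double bond of the ring, and each carries one hydrogen. C5 is the carbonyl carbon, bonded to C3 and to C4, and its oxygen stands outside the ring.

Now the right side. One molecule goes in and one comes out, with the same atoms. The ring is gone, and the four carbons form an open chain in the order C4, C2, C3, C5. So C5-C4 breaks, and I commit to that as the one bond that breaks. C2-C4 rises to a double bond. C3-C2 drops to a single bond. C5-C3 rises to a double bond, so C5 ends up with two double bonds, one to C3 and one to its oxygen. The methyl group and the bromine stay on C4 on both sides.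

That is the bookkeeping done. Now I need two conventions for the numbers. Unless something else is named, barriers are counted from the minimum at the reactant end of the path and given in electronic energy, in the gas phase, at B3LYP-D3(BJ)/def2-SVP. By bond order is meant the Wiberg bond order in the IAO basis.

The bond to look at is C5-C4. At 26% of the stretch of the path in which the bonds change, the electronic energy at B3LYP-D3(BJ)/def2-SVP in the gas phase is 17.3 kcal/mol above the minimum at the reactant end of the path, with C5-C4 at 1.83 Å (bond order 0.75).

At what point of the stretch is C5-C4 half changed? C5-C4 is half changed at 56% of the stretch of the path in which the bonds change.

Where does the transition state lie? The transition state comes at 63% of that stretch.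

How high is the barrier? The calculation finds a barrier that comes to 31.8 kcal/mol in electronic energy above the minimum at the reactant end of the path at B3LYP-D3(BJ)/def2-SVP in the gas phase. Beside it I put a barrier that comes to 34.9 kcal/mol in electronic energy above the minimum at the reactant end of the path at ωB97M-V/def2-TZVP//B3LYP-D3(BJ)/def2-SVP in the gas phase.

Is the transition state early or late? Early or late is judged here by the bond order: the breaking bond has come 61% of its way at the transition state (early under 40%, late over 60%), which makes it late; the place on the way, in per cent of the stretch, is a second measure.

I stay with C5-C4 and with the atoms C5 and C4 on the far side of the transition state. At 77% of the stretch of the path in which the bonds change, the electronic energy at B3LYP-D3(BJ)/def2-SVP in the gas phase is 29.3 kcal/mol above the minimum at the reactant end of the path, with C5-C4 at 2.28 Å (bond order 0.24). The path goes on beyond the point at 77% of that stretch: the energy there is still 36.4 kcal/mol above the minimum at the product end of the path. For the whole step I write down a reaction energy that comes to -7.1 kcal/mol in electronic energy between the minima at the two ends of the path at B3LYP-D3(BJ)/def2-SVP in the gas phase.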